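On seeing `C/[C:2](=N/O)[C:7](=[O:8])[NH:9]C` set beside its two products, the forecaster thought of a loss of carbon monoxide in which the nitrogen shifts from one carbon to its neighbour. That much can be read from the drawing. C7 carries the oxygen O8 and is joined to both C2 and N9. In the products, `[O+:8]#[C-:7]` and `C/[C:2](=N/O)[NH:9]C`, C7 keeps only O8. The bonds C7-C2 and N9-C7 break, and the bond N9-C2 forms. C2, C7 and N9 make up a ring of three atoms at the transition state, and O8 stands outside it.

How costly would such a shift be? The forecaster reasoned that the stabilisation of the amide group would have to be given up. It reasoned that two strong bonds at the carbonyl carbon would be cleaved while only one new bond to nitrogen would be won. The migrating nitrogen would also have to bridge two carbons in a tight triangle. The forecaster judged that the neighbouring groups would help only a little. The lone pair and the methyl group on nitrogen should make it a fair migrating group, in the forecaster's view. The oxime group was thought to make the receiving carbon a tolerable target, but the forecaster argued that charge separation would not be much favoured next to an already depleted carbon. From all this the forecaster expected a costly step.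

What should the triangle look like? The forecaster pictured the bond between the two carbons as the one that would be stretched further, and it thought that the nitrogen would still be partly attached to the carbonyl carbon. The forecaster assumed that a bridged structure would lie about midway between the amide and the separated products, so the saddle point was expected to be central.

Now to the optimised geometry, beginning with the carbon-carbon bond. The starting structure has C7-C2 at 1.53 Å at the reactant end of the path, and at the saddle point the calculation finds C7-C2 at 1.58 Å at the transition state. On this distance, the forecast of 2.05 Å for C7-C2 came out 0.47 Å too long.

The amide bond comes next. It begins as N9-C7 at 1.36 Å at the reactant end of the path and is found as N9-C7 at 1.70 Å at the transition state. The forecast of 1.75 Å for N9-C7 came out 0.05 Å too long, which counts as a hit.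

The third side of the triangle is the new bond. The saddle point shows N9-C2 at 1.66 Å, and the amidoxime has N9-C2 at 1.38 Å at the product end of the path.

How far has each bond come in terms of bond order? For what follows, the bond orders are of Wiberg's kind, in the IAO basis and the charges are IAO charges, at B3LYP-D3(BJ)/def2-SVP. In the computed structure N9-C2 has covered 55% of the way to its product bond order at the transition state, and N9-C7 has covered 49% of the way to its product bond order. For the remaining side, C7-C2 has covered 20% of the way to its product bond order. The two breaking bonds can be set side by side: the bond order of N9-C7 at the transition state, 0.65, is smaller than that of C7-C2, 0.76. The bond outside the ring appears as C7-O8 with a bond order of 1.97 at the transition state. Over the triangle, on average the three forming and breaking bonds stand at 41% of their change in bond order, and the analysis assigns a synchronicity of 0.74 at the transition state. As to the course of the reaction, the path runs in one stage. Concerning where the saddle point lies along it, the blind forecast that the transition state would be central holds: the saddle point is central.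

What remains is the height of the step. For the energies, the level is ωB97M-V/def2-TZVP//B3LYP-D3(BJ)/def2-SVP in the gas phase and the energies are given in electronic energy, unless something else is named; a barrier is counted from the minimum at the reactant end of the path. The two ends of the path are separated by a reaction energy of 15.7 kcal/mol in electronic energy between the minima at the two ends of the path at ωB97M-V/def2-TZVP//B3LYP-D3(BJ)/def2-SVP in the gas phase. The climb to the triangle comes out as a barrier of 87.2 kcal/mol in electronic energy above the minimum at the reactant end of the path at ωB97M-V/def2-TZVP//B3LYP-D3(BJ)/def2-SVP in the gas phase. The blind forecast of 66.0 kcal/mol for the barrier in electronic energy above the minimum at the reactant end of the path at ωB97M-V/def2-TZVP//B3LYP-D3(BJ)/def2-SVP in the gas phase came out 21.2 kcal/mol too low.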